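`O=c1o[cH:7][cH:3][cH:9][c:8]1Cl.c1coc([C:1]#[CH:5])c1>>O=C1O[C@@H:7]2[CH:3]=[CH:9][C@@:8]1(Cl)[C:1](c1ccco1)=[CH:5]2`

`O=c1o[cH:7][cH:3][cH:9][c:8]1Cl.CC(C)(C)[C:1]#[CH:5]>>CC(C)(C)[C:1]1=[CH:5][C@@H:7]2OC(=O)[C@@:8]1(Cl)[CH:9]=[CH:3]2`

The pair shown is made of two reactions of a single class: from left to right as drawn, a Diels-Alder reaction of a 2-pyrone with an alkyne each time.

The 2-furyl member and the tert-butyl member differ at one place: the group on C1 is a 2-furyl group in the one and a tert-butyl group in the other. In both, the left-hand side holds two molecules. One of them is a pyrone, a six-membered ring of one oxygen and five carbons. Beside the ring oxygen stands the carbonyl carbon, which is bonded to C8, the carbon that bears the chlorine; from C8 the ring runs through C9 and C3 to C7, which is bonded to the ring oxygen. The other molecule is a terminal alkyne with the triple bond C1-C5 and a hydrogen on C5. The right-hand side holds one bicyclic molecule, in which a six-membered carbon ring is spanned by the ring oxygen and the carbonyl carbon. Two bonds form, C8-C1 and C7-C5, and no bond between two atoms is gone. C8-C9 drops to a single bond, C3-C7 drops to a single bond, and C9-C3 rises to a double bond. C1-C5 is a double bond on the right-hand side. The changed group is bonded directly to C1 on both sides, so on the left-hand side it sits on an alkyne carbon that takes part in a new bond, and on the right-hand side it sits next to C8. The tert-butyl group is joined through its central carbon, the 2-furyl group through the ring carbon next to the furan oxygen.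

Which member has the lower, that is the more negative, reaction energy is said only for differences above 1.0 kcal/mol; either member's reaction energy is a difference between the separate, relaxed molecules of the two sides: right-hand side less left-hand side; only the kind of energy changes; level and medium stay B3LYP-D3(BJ)/def2-SVP and the gas phase; neither kind of energy has structures of its own: structures and harmonic frequencies are those of B3LYP-D3(BJ)/def2-SVP; in the free energies the temperature is 298.15 K and each molecule is an ideal gas at 1 atm; two molecules end as one in both reactions: translation and rotation are given up for vibration, a loss of entropy that the free energy counts and the electronic energy does not.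

In electronic energy, -36.6 kcal/mol is computed as the reaction energy of the 2-furyl member, -34.0 kcal/mol as that of the tert-butyl member, so that the 2-furyl member lies 2.6 kcal/mol lower.

For the reaction energy in free energy the calculation returns -18.9 kcal/mol for the 2-furyl member and -15.9 kcal/mol for the tert-butyl member; the difference comes to 3.0 kcal/mol, and the lower value belongs to the 2-furyl member.

Subtracting the 2-furyl member's reaction energy from the tert-butyl member's gives the energy of a formal exchange: the tert-butyl member's reaction forwards, the 2-furyl member's backwards.

As the kind of energy changes, the 2-furyl member's reaction energy shifts by +17.7 kcal/mol, the tert-butyl member's by +18.1 kcal/mol; with its sign, the difference is +2.6 kcal/mol before and +3.0 kcal/mol after the change, 0.4 kcal/mol apart.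

Within the class (533 counted pairs from 315 reactions), the median shift of a reaction energy is 17.9 kcal/mol in size, the median change of a difference 0.6 kcal/mol; eight in ten differences change by 1.9 kcal/mol or less; a lower member can be named in electronic energy in 414 pairs: in free energy the same member is lower in 359, the other in 2, and the call is too close in 53; this pair was itself counted.

If a further pair from the class is to be judged, no correction is applied: the difference in electronic energy is taken over in free energy, and eight times out of ten that misses by 1.9 kcal/mol or less; the lower member stays the lower in 359 of 414 pairs that can be ranked; for a single reaction energy the median shift is 17.9 kcal/mol, two times the difference's 0.6 kcal/mol or more; the 1.9 kcal/mol reflects how the differences scatter, not how accurate the harmonic treatment is.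

Carried over unchanged, this pair's difference would be off by 0.4 kcal/mol, within the 1.9 kcal/mol allowed; and the 2-furyl member keeps the lower reaction energy from electronic energy to free energy.

How often such an estimate holds was counted on some computed cases of the class; for further cases it may hold less often.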